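Bonds to make and break, read off `CN(C)C(=O)[CH:6]=[N+:2]=[N-:9].FC(F)[C:4]#[CH:1]>>CN(C)C(=O)[C@H:6]1[N:2]=[N:9][C:4](C(F)F)=[CH:1]1`: C6-C1 forms, N9-C4 forms, and no bond breaks as drawn. At the same atoms, C6-N2 drops to a single bond and C1-C4 goes from triple to double. Now the partners. The left one is a diazo compound: C6 carries one hydrogen and the dimethylamide group, and is double-bonded to N2, which bears the formal plus charge and is double-bonded in turn to the end atom N9, which bears the formal minus charge. The amide's carbonyl carbon is the atom directly attached to C6, and its two methyl groups sit on the amide nitrogen. The right one is a terminal alkyne: C1 carries a hydrogen, and C4 carries the difluoromethyl group, whose carbon, with its two fluorines and one hydrogen, is directly attached to C4. New in the product is a five-membered ring, and N2 and N9 no longer bear formal charges. C6 is now a saturated ring carbon with four single bonds.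

We have computed 48 reactions of this reaction's class ourselves and counted them into a card (the numbers of one class's reactions, counted together); as drawn, each of them is a 1,3-dipolar cycloaddition of a diazo compound to an alkyne; without exception they pair a diazo compound with a terminal alkyne; where a reaction has more than one path, the card counts the one that bonds the substituted carbon of the alkyne to the nitrogen end of the dipole. From member to member of the card the group on the diazo carbon and the group on the triple bond change; as drawn they differ in nothing else. The setting: electronic energy, ωB97M-V/def2-TZVP//B3LYP-D3(BJ)/def2-SVP, the gas phase; a barrier is measured from the separated molecules. The card's barriers: median 15.1 kcal/mol; eight in ten from 11.1 kcal/mol to 18.4 kcal/mol. Estimating each member by the median of all the others gives a mean absolute error of 2.2 kcal/mol, and 44% of the members come out within two kcal/mol. Estimated from the other members alone, this reaction's barrier is 15.1 kcal/mol. This reaction's own calculation finds a barrier of 17.1 kcal/mol. This barrier lies inside the span in which eight of ten of the card's barriers lie. The estimate came out 2.0 kcal/mol too low, a miss about as large as the card's mean error of 2.2 kcal/mol. At the saddle point, C6-C1: between 2.15 Å and 2.25 Å in eight of ten of the card's reactions, 2.21 Å by the card's estimate, 2.18 Å in the calculation; N9-C4: between 2.30 Å and 2.54 Å in eight of ten of the card's reactions, 2.39 Å by the card's estimate, 2.36 Å in the calculation.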